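What could the forecaster see? The reaction as drawn, `CS[C:1]([O:8][CH2:4][C:5](c1ccccc1)=[CH2:7])=[S:9]>>CS[C:1](=[O:8])[S:9][CH2:7][C:5](c1ccccc1)=[CH2:4]`, with the bonds that change, the level and the medium. It saw no number of the calculation.

What do the structures say? On the left, C1 carries the methylthio group, a double bond to S9 and a single bond to O8. O8 is joined to the methylene carbon C4, and C4 is joined to C5, which bears the phenyl group and a double bond to the methylene end C7. On the right, S9-C7 forms and O8-C4 breaks. C1-O8 rises to a double bond and S9-C1 drops to a single bond. At the other end of the chain, C4-C5 rises to a double bond and C5-C7 drops to a single bond. The step drawn here, read from left to right, is a concerted [3,3] rearrangement of an O-allylic thiono compound to the S-allylic thiolo compound. At the transition state the six reacting atoms form a ring with the chair shape.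

What look and what height should the transition state have? The forecaster reasoned that a thiocarbonyl group gives way to a carbonyl group, a much better double bond. The forecaster concluded that the product should lie well below the reactant and that the transition state should be early. The forecaster thought the methylthio group on C1 would lower the barrier by donating into the forming carbon-oxygen double bond. The forecaster inferred a figure for the barrier from these two arguments.

What should the two partial bonds look like? The forecaster expected O8-C4 to be stretched noticeably but not very far. The forecaster expected S9-C7 to stay long on account of large sulfur and an early transition state.

How high is the climb? Unless something else is named, an energy here is an electronic energy at PBE0-D3(BJ)/def2-SVP on geometries from B3LYP-D3(BJ)/def2-SVP in the gas phase, and a barrier is counted from the reactant at its lowest located minimum. On the geometries optimised at B3LYP-D3(BJ)/def2-SVP, the saddle point's and those of the minima on both sides, the barrier in electronic energy above the reactant at its lowest located minimum in the gas phase comes to 25.0 kcal/mol at B3LYP-D3(BJ)/def2-SVP, 30.2 kcal/mol at M06-2X/def2-TZVP, 29.5 kcal/mol at ωB97M-V/def2-TZVP, 30.3 kcal/mol at ωB97X-D/def2-TZVP and 28.1 kcal/mol at PBE0-D3(BJ)/def2-SVP. The blind forecast of 24.0 kcal/mol for the barrier in electronic energy above the reactant at its lowest located minimum at PBE0-D3(BJ)/def2-SVP//B3LYP-D3(BJ)/def2-SVP in the gas phase came out 4.1 kcal/mol too low.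

And what does the whole step release? Across the step the calculation arrives at a reaction energy in electronic energy between the separate, relaxed molecules of the two sides at PBE0-D3(BJ)/def2-SVP//B3LYP-D3(BJ)/def2-SVP in the gas phase that comes to -13.6 kcal/mol.

Now the distances, beginning on the oxygen side of the ring. The path starts from an O8-C4 distance of 1.44 Å at the reactant end of the path. The optimised structure then has an O8-C4 distance of 1.93 Å at the transition state. The forecast of 2.05 Å for O8-C4 came out 0.12 Å too long, which counts as a hit.

On the sulfur side the path ends at an S9-C7 distance of 1.85 Å at the product end of the path. The saddle structure, optimised in the same way, has an S9-C7 distance of 2.61 Å at the transition state. The forecast of 2.55 Å for S9-C7 came out 0.06 Å too short, which counts as a hit.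

Do the atoms of the ring carry charges that differ along the way? The bond orders are of Wiberg's kind, in the IAO basis and the charges are IAO charges, at B3LYP-D3(BJ)/def2-SVP. For O8 the calculation sets a charge of -0.29 e on O8 at the reactant end of the path beside a charge of -0.40 e on O8 at the transition state. For S9 it sets a charge of -0.16 e on S9 at the reactant end of the path beside a charge of -0.14 e on S9 at the transition state. The two carbon ends come next, with a charge of -0.06 e on C4 at the reactant end of the path beside a charge of -0.09 e on C4 at the transition state, and then a charge of -0.27 e on C7 at the reactant end of the path beside a charge of -0.20 e on C7 at the transition state.

How far have the bonds come at the saddle point? The two bonds of the drawing stand with an S9-C7 bond order of 0.29 and an O8-C4 bond order of 0.40. Around the ring the calculation has a C1-O8 bond order of 1.41 and an S9-C1 bond order of 1.39, and on the carbon side a C4-C5 bond order of 1.33 and a C5-C7 bond order of 1.52. S9-C7 stands at 30% of its change in bond order, and O8-C4 stands at 55% of its change in bond order. The two forming and breaking bonds have made 43% of their change in bond order on average. The same structure has a synchronicity of 0.70 at the transition state. O8-C4 is further along than S9-C7 at the transition state, and along the path the bonds change in one stage. The blind forecast that the transition state would be early does not hold: this is a central transition state.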